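`CC(C)(F)[C:5]#[CH:7].C[BH:8]C>>CC(C)(F)/[CH:5]=[CH:7]/[B:8](C)C`

`CC(C)(CC#N)[C:5]#[CH:7].C[BH:8]C>>CC(C)(CC#N)/[CH:5]=[CH:7]/[B:8](C)C`

The two reactions shown share their class: either one, taken from left to right as drawn, is a hydroboration of an alkyne by a free monomeric borane, boron and hydrogen adding to one side over four centres.

In both reactions the left-hand side holds dimethylborane, with B8 bearing two methyl groups and H8, beside a terminal alkyne whose triple bond joins C5 to C7. C7 is the end carbon of that alkyne and carries a hydrogen atom; C5 is bonded to a saturated carbon with two methyl groups. The right-hand side of each reaction is a single molecule, an alkenylborane. It has two bonds that are absent on the left-hand side: C7-B8 and C5-H8 form. B8-H8 breaks. C7-C5 is drawn as a triple bond on the left-hand side and as a double bond on the right-hand side. The changed group stands on the saturated carbon: a fluorine atom in the fluoro member, and in the cyanomethyl member a methylene carbon bearing a cyano group. That carbon lies between the group and C5 on both sides of each reaction, so the group sits one atom away from C5. The atom by which the group is attached lies two bonds from C5 and three bonds from C7.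

Both reaction energies are defined alike: the difference between the separate, relaxed molecules of the two sides, with the left-hand side subtracted; reactants and products keep the structures optimised at B3LYP-D3(BJ)/def2-SVP, where their harmonic frequencies are computed as well; two reaction energies within 1.0 kcal/mol of each other are too close to call; otherwise the more negative one is named as the lower; the level B3LYP-D3(BJ)/def2-SVP and the gas phase are common to the four reaction energies; in the free energies the temperature is 298.15 K and each molecule is an ideal gas at 1 atm; two molecules end as one in both reactions: translation and rotation are given up for vibration, a loss of entropy that the free energy counts and the electronic energy does not.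

For the reaction energy in electronic energy the calculation returns -57.5 kcal/mol for the fluoro member and -54.2 kcal/mol for the cyanomethyl member, so that the fluoro member lies 3.3 kcal/mol lower.

In free energy the reaction energy of the fluoro member is -42.3 kcal/mol and that of the cyanomethyl member -38.9 kcal/mol: the fluoro member is lower in reaction energy by 3.4 kcal/mol.

On paper, the cyanomethyl member's reaction forwards and the fluoro member's backwards add up to an exchange, whose energy is the cyanomethyl member's reaction energy less the fluoro member's.

From electronic energy to free energy, +15.2 kcal/mol is the shift of the fluoro member's reaction energy and +15.3 kcal/mol that of the cyanomethyl member's; the difference reads +3.3 kcal/mol in electronic energy and +3.4 kcal/mol in free energy and so changes by 0.1 kcal/mol.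

In this class, where 75 pairs of 50 reactions are counted, this change of the kind of energy shifts a reaction energy by 15.7 kcal/mol and the difference within a pair by 0.5 kcal/mol, median sizes; in eight pairs out of ten the difference changes by at most 0.8 kcal/mol; for the 50 pairs that can be ranked in electronic energy, the ranking in free energy is the same in 47, reversed in none and too close to call in 3; that count includes this pair.

If a further pair from the class is to be judged, take the difference in free energy to be its value in electronic energy: within 0.8 kcal/mol of that value eight times out of ten; in 47 of the 50 ranked pairs the lower member stays the same; single reaction energies are shifted at least twice as much, 15.7 kcal/mol against 0.5 kcal/mol in the median; whether the harmonic treatment is right in itself, these counts do not say.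

This pair's own difference changes by 0.1 kcal/mol between the two settings, within the rule's 0.8 kcal/mol; the ranking is the same both times: the fluoro member lies lower in electronic energy and in free energy.

How often such an estimate holds was counted on some computed cases of the class; for further cases it may hold less often.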